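`C/[N+:9]([CH2-:2])=[CH:4]\C#N.C[CH:7]=[CH2:5]`

Reading the drawings: reactant `[CH2-:2]/[N+:9](C)=[CH:4]/C#N` has a methylene end at C2, a methyl group on N9 and a cyano group on C4, with N9 sitting between the two carbons that react. The alkene has a terminal carbon C5 and a substituted carbon C7. In one member it is `[CH2:5]=[CH:7]C`, with a methyl group on C7; in the other it is `[CH2:5]=[CH:7]C(=O)OC`, with a methoxycarbonyl group on C7. Two new bonds form, C4-C7 and C2-C5. The drawn products, `C[C@H:7]1[CH2:5][CH2:2][N:9](C)[C@@H:4]1C#N` and `COC(=O)[C@@H:7]1[CH2:5][CH2:2][N:9](C)[C@H:4]1C#N`, each hold a five-membered ring. The one change sits directly on C7, an atom that gains a bond.

The forecaster reasoned that the ester group would lower the empty orbital of the alkene and polarize it. The forecaster expected the nucleophilic carbon of the other reactant to engage C5 early, with negative charge at C7 that the carbonyl group would stabilize by conjugation. It thought the methyl group would raise that orbital slightly and give C7 no such sink for charge. The forecaster concluded that the methoxycarbonyl member would have the lower barrier, by the margin that a conjugating group would normally bring to a simple alkene.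

What follows is electronic energy at ωB97M-V/def2-TZVP on geometries from B3LYP-D3(BJ)/def2-SVP in the gas phase wherever nothing else is named, with each barrier counted from the separated molecules. The blind forecast that the methoxycarbonyl member would have the lower barrier holds: the barrier in electronic energy above the separated molecules at ωB97M-V/def2-TZVP//B3LYP-D3(BJ)/def2-SVP in the gas phase for the methyl member, 2.5 kcal/mol, is higher than that for the methoxycarbonyl member, -4.4 kcal/mol. On the size of the gap, the blind forecast of 7.0 kcal/mol for the gap by which the methoxycarbonyl member would lie below the other, both barriers taken in electronic energy above the separated molecules at ωB97M-V/def2-TZVP//B3LYP-D3(BJ)/def2-SVP in the gas phase, came out 0.1 kcal/mol too large, which counts as a hit. In the calculation, the barrier in electronic energy above the separated molecules at ωB97M-V/def2-TZVP//B3LYP-D3(BJ)/def2-SVP in the gas phase of the methoxycarbonyl member lies 6.9 kcal/mol below that of the methyl member. For comparison, the barrier in electronic energy above the separated molecules at B3LYP-D3(BJ)/def2-SVP in the gas phase for the methoxycarbonyl member, -8.0 kcal/mol, is lower than that for the methyl member, -0.5 kcal/mol.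

Now the two transition states. Both are exo, and the methoxycarbonyl one is also s-cis. The change sits on C7. The bond to ask about next is C4-C7. C4-C7 at the transition state of the methoxycarbonyl member, 2.66 Å, is longer than that bond at the transition state of the methyl member, 2.49 Å. Then the other new bond, C2-C5, where C5 is the neighbour of C7. C2-C5 at the transition state of the methyl member, 2.34 Å, and that bond at the transition state of the methoxycarbonyl member, 2.35 Å, are about the same. Inside the methyl member, C4-C7 at the transition state of the methyl member, 2.49 Å, is longer than C2-C5, 2.34 Å. Inside the methoxycarbonyl member, C4-C7 at the transition state of the methoxycarbonyl member, 2.66 Å, is longer than C2-C5, 2.35 Å.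

The bond orders are of Wiberg's kind, in the IAO basis, at B3LYP-D3(BJ)/def2-SVP. Here the mean share of their change in bond order that the two forming bonds have made at the transition state of the methyl member, 27%, is larger than that at the transition state of the methoxycarbonyl member, 18%, and the transition state is early in both members. How evenly do the two bonds change? The synchronicity at the transition state of the methyl member, 0.90, is larger than that at the transition state of the methoxycarbonyl member, 0.71.

Where does the step end? The reaction energy in electronic energy between the separate, relaxed molecules of the two sides at ωB97M-V/def2-TZVP//B3LYP-D3(BJ)/def2-SVP in the gas phase for the methyl member, -65.2 kcal/mol, and that for the methoxycarbonyl member, -64.4 kcal/mol, are about the same.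

Does the C4-C7 distance at the transition state go along with the barrier here?

In this pair the lower barrier in electronic energy above the separated molecules at ωB97M-V/def2-TZVP//B3LYP-D3(BJ)/def2-SVP in the gas phase goes with the longer C4-C7 distance at the transition state.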